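On the left of `C[N+:3](C)([CH2:7][CH:6]=[CH2:2])[CH-:5][c:9]1ccccn1>>C[N:3](C)[C@@H:5]([CH2:2][CH:6]=[CH2:7])[c:9]1ccccn1`, N3 carries a formal positive charge and four carbon groups: two methyl groups, the allyl chain that starts at C7, and C5. C5 carries the formal negative charge, one hydrogen and a pyridine ring joined through C9. At the other end of the allyl chain, C6 is double-bonded to the methylene end C2. On the right, C2-C5 is a new bond and C7-N3 is lost, leaving N3 as a neutral amine nitrogen on C5. C6-C7 rises to a double bond, and C2-C6 drops to a single bond.

The step drawn here, read from left to right, is a [2,3]-sigmatropic rearrangement of an allylic sulfonium or ammonium ylide.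

The saddle point and the minima on both sides were optimised at B3LYP-D3(BJ)/def2-SVP in the gas phase, and each other level here is a single point on those geometries. How high is the barrier for this rearrangement at each level? By how much does the figure differ from one level to the next?

What follows is electronic energy at B3LYP-D3(BJ)/def2-SVP in the gas phase, with each barrier counted from the reactant at its lowest located minimum, wherever nothing else is named.

The shifts come first, and the opening single point takes another basis set: in electronic energy in the gas phase, the change from B3LYP-D3(BJ)/def2-SVP to B3LYP-D3(BJ)/6-31G(d)//B3LYP-D3(BJ)/def2-SVP moves the barrier, counted from the reactant at its lowest located minimum, by 0.1 kcal/mol: the two values count as about the same. The next single point changes both the functional and the basis set: in electronic energy in the gas phase, the change from B3LYP-D3(BJ)/def2-SVP to M06-2X/6-31G(d)//B3LYP-D3(BJ)/def2-SVP raises the barrier, counted from the reactant at its lowest located minimum, by 4.3 kcal/mol. The third keeps that functional and takes a further basis set: in electronic energy in the gas phase, the change from B3LYP-D3(BJ)/def2-SVP to M06-2X/6-311+G(d,p)//B3LYP-D3(BJ)/def2-SVP raises the barrier, counted from the reactant at its lowest located minimum, by 4.3 kcal/mol.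

Now the barriers themselves, in the same sequence. The geometry's own level opens with an 8.7 kcal/mol barrier at B3LYP-D3(BJ)/def2-SVP in the gas phase, in electronic energy, above the reactant at its lowest located minimum. The opening single point yields an 8.6 kcal/mol barrier at B3LYP-D3(BJ)/6-31G(d)//B3LYP-D3(BJ)/def2-SVP in the gas phase, in electronic energy, above the reactant at its lowest located minimum. The next one gives a 13.0 kcal/mol barrier at M06-2X/6-31G(d)//B3LYP-D3(BJ)/def2-SVP in the gas phase, in electronic energy, above the reactant at its lowest located minimum. The third comes to a 13.0 kcal/mol barrier at M06-2X/6-311+G(d,p)//B3LYP-D3(BJ)/def2-SVP in the gas phase, in electronic energy, above the reactant at its lowest located minimum.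

What separates the product from the reactant at these levels? The geometry's own level assigns the step a reaction energy of -42.2 kcal/mol at B3LYP-D3(BJ)/def2-SVP in the gas phase, in electronic energy, between the reactant and the product, each at its lowest located minimum. The opening single point yields a reaction energy of -43.9 kcal/mol at B3LYP-D3(BJ)/6-31G(d)//B3LYP-D3(BJ)/def2-SVP in the gas phase, in electronic energy, between the reactant and the product, each at its lowest located minimum. The next one gives a reaction energy of -44.7 kcal/mol at M06-2X/6-31G(d)//B3LYP-D3(BJ)/def2-SVP in the gas phase, in electronic energy, between the reactant and the product, each at its lowest located minimum. The third comes to a reaction energy of -42.2 kcal/mol at M06-2X/6-311+G(d,p)//B3LYP-D3(BJ)/def2-SVP in the gas phase, in electronic energy, between the reactant and the product, each at its lowest located minimum.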